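Student: How far can someone get with this step from the structures alone, and how far does that land from the calculation?

Tutor: Let us begin with what the forecaster could see, and what not. It had the structures, the bonds that change, the level, the medium and what was asked. The calculation's numbers stayed hidden from it. Here is the reaction as it lay before it: `Clc1ccc(/[CH:8]=[S+:4]/[O-:2])cc1.CS[CH:1]=[CH2:3]>>CS[C@@H:1]1[C@H:8](c2ccc(Cl)cc2)[S:4][O:2][CH2:3]1`. The step drawn here, read from left to right, is a 1,3-dipolar cycloaddition of a sulfine (a thiocarbonyl oxide) to an alkene. Partner A is `[O-:2]/[S+:4]=[CH:8]/c1ccc(Cl)cc1`, which bears O2, S4 and C8, and partner B is `[CH2:3]=[CH:1]SC`, which bears C1 and C3.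

Read the drawing with me. On one side stands a chain of three atoms, C8, S4 and O2, with the chlorophenyl ring on C8. On the other side stands a carbon-carbon double bond between C1 and C3, with the methylthio group on C1. Two bonds form, C8-C1 and O2-C3. C1-C3 and C8-S4 each drop to a single bond. In the product C1, C8, S4, O2 and C3 make up a ring of five atoms.

Now follow the forecaster. The forecaster reasoned that the methylthio group would make C3 the more nucleophilic alkene carbon. It thought that the aryl group would make C8 a good electrophilic end. It expected the two new bonds to form to unequal extents at the saddle point. The forecaster argued that C8-C1 would use the larger, more diffuse carbon orbitals and would be the more advanced bond. It judged that O2-C3 should lag because the oxygen is small, and that it should be the longer bond at the saddle point. The forecaster thought that both partners should be reactive. It reasoned, mistakenly, that counting from a bound complex would add the cost of locking two fragments together, when in fact the complex has already paid most of that cost. It concluded that the transition state should sit central on the path. With that it guessed a barrier and a length for each new bond.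

Now turn to the calculation. The path runs in one stage. Start with the carbon-carbon bond that closes the ring. The optimised structure has C8-C1 at 2.36 Å at the transition state. The forecast of 2.20 Å for C8-C1 is 0.16 Å shorter than the calculated value.

What about the other new bond? The same structure has O2-C3 at 1.97 Å. The forecast of 2.40 Å for O2-C3 is 0.43 Å longer than the calculated value. For comparison, the finished ring has C8-C1 at 1.57 Å at the product end of the path and O2-C3 at 1.42 Å.

Lengths are one yardstick, and we need a second one for the bonds. By bond order is meant the Wiberg bond order in the IAO basis, by charge the IAO charge, at B3LYP-D3(BJ)/def2-SVP. How far have the new bonds come at the saddle point? The structure carries a C8-C1 bond order of 0.31 at the transition state and an O2-C3 bond order of 0.43. C8-C1 stands at 32% of its change in bond order, and O2-C3 stands at 44% of its change in bond order. The forecast that C8-C1 would be the more advanced bond does not hold: O2-C3 is further along, and is also the shorter of the two. Among the partners' own bonds, the calculation has a C1-C3 bond order of 1.45, a C8-S4 bond order of 1.24 and an O2-S4 bond order of 1.10. The two forming bonds have made 38% of their change in bond order on average. As to where on the path this structure stands, the blind forecast that the transition state would be central does not hold: this is an early transition state.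

Does charge pass between the partners on the way up? It does: partner A has taken up 0.15 e of charge at the transition state, and partner B has given up 0.15 e of charge at the transition state.

That brings us to the energy, and one convention has to come before any figure. What follows is free energy (low modes after Grimme, 1 atm) at ωB97X-D/def2-TZVP on geometries from B3LYP-D3(BJ)/def2-SVP in the gas phase wherever nothing else is named, with each barrier counted from the complex of the two partners. Each partner pays in distortion to reach the saddle point: the electronic distortion energy of partner A at B3LYP-D3(BJ)/def2-SVP in the gas phase, 12.7 kcal/mol, is larger than that of partner B, 8.6 kcal/mol. Over the whole path the calculation arrives at a reaction energy of -17.1 kcal/mol in free energy (low modes after Grimme, 1 atm) between the minima at the two ends of the path at ωB97X-D/def2-TZVP//B3LYP-D3(BJ)/def2-SVP in the gas phase.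

That leaves the height of the climb in free energy: keeping the structures of the saddle point and of the minima on both sides as B3LYP-D3(BJ)/def2-SVP gave them, the barrier in free energy (low modes after Grimme, 1 atm) above the complex of the two partners in the gas phase is 18.2 kcal/mol at B3LYP-D3(BJ)/def2-SVP, 20.4 kcal/mol at B3LYP/6-31G(d), 18.0 kcal/mol at B3LYP-D3(BJ)/6-31G(d), 24.7 kcal/mol at B3LYP-D3(BJ)/def2-TZVP and 29.2 kcal/mol at ωB97X-D/def2-TZVP. The blind forecast of 23.0 kcal/mol for the barrier in free energy (low modes after Grimme, 1 atm) above the complex of the two partners at ωB97X-D/def2-TZVP//B3LYP-D3(BJ)/def2-SVP in the gas phase lies 6.2 kcal/mol under the calculated value.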